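What the forecaster could see: the two structures, the bonds that change, the level and the medium. What it could not see: any number of the calculation. The step as drawn is `C/[C:5](N)=[C:2](/O)[NH:6][CH:8]=O>>[H]/[N:6]=[C:2](/O)[C:5](C)(N)[CH:8]=O`. Reading the labels, C8 is the formyl carbon and starts on N6, N6 sits on C2, C2 carries the hydroxyl group and a double bond to C5, and C5 carries the methyl and amino groups. On the right-hand side C8 sits on C5, and N6 is doubly bonded to C2 and still bears its hydrogen. So C5-C8 forms, N6-C8 breaks, C2-C5 drops to a single bond and N6-C2 rises to a double bond. C8 is the atom that travels, and C2 stands between its old and new partners.

The forecaster pictured a ring of four atoms, C5, C2, N6 and C8, with C8 bridging the two ends. It reasoned that C8 would have to be bonded partway to both ends at once. It reasoned that the small ring would force poor overlap, so that a direct shift of this kind should be intrinsically difficult. The forecaster judged that the hydroxyl and amino groups would make C5 nucleophilic toward C8 (mistakenly for the amino group, which sits on C5 and donates toward C2) and should help only a little. It expected a step somewhat uphill, since an imine and an isolated aldehyde would replace the extended conjugation of the enamide. The barrier was expected to reflect that difficulty. Both partial bonds to C8 should be of comparable length, with C5-C8 expected to be a little longer than N6-C8. The forecaster expected a central transition state.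

On to the calculation. A note on conventions: unless something else is named, an energy here is an electronic energy at ωB97M-V/def2-TZVP on geometries from B3LYP-D3(BJ)/def2-SVP in the gas phase, and a barrier is counted from the minimum at the reactant end of the path. Start with the two ends of the reaction, where the calculation has a 3.5 kcal/mol reaction energy in electronic energy between the minima at the two ends of the path at ωB97M-V/def2-TZVP//B3LYP-D3(BJ)/def2-SVP in the gas phase. How high is the climb between them? With the saddle point and the minima on both sides kept as optimised at B3LYP-D3(BJ)/def2-SVP, the barrier in electronic energy above the minimum at the reactant end of the path in the gas phase comes to 58.9 kcal/mol at B3LYP-D3(BJ)/def2-SVP, 59.1 kcal/mol at M06-2X/def2-TZVP and 58.9 kcal/mol at ωB97M-V/def2-TZVP. The blind forecast of 42.0 kcal/mol for the barrier in electronic energy above the minimum at the reactant end of the path at ωB97M-V/def2-TZVP//B3LYP-D3(BJ)/def2-SVP in the gas phase came out 16.9 kcal/mol too low.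

Now the geometry. Take the bond that breaks, which the optimised structures put at N6-C8 at 1.37 Å at the reactant end of the path and N6-C8 at 1.98 Å at the transition state. The forecast of 1.95 Å for N6-C8 came out 0.03 Å too short, which counts as a hit. The bond that forms has C5-C8 at 1.54 Å at the product end of the path and C5-C8 at 2.13 Å at the transition state. The forecast of 2.05 Å for C5-C8 came out 0.08 Å too short, which counts as a hit.

Next, the electrons, and for these notes the bond orders are of Wiberg's kind, in the IAO basis and the charges are IAO charges, at B3LYP-D3(BJ)/def2-SVP. Around the moving group the calculation has N6 with a charge of -0.33 e at the reactant end of the path and N6 with a charge of -0.57 e at the transition state. The travelling carbon appears as C8 with a charge of 0.31 e at the reactant end of the path and C8 with a charge of 0.24 e at the transition state. The two bonds to that carbon carry a bond order of 0.34 for C5-C8 and a bond order of 0.42 for N6-C8. Along the backbone come a bond order of 1.24 for N6-C2 and a bond order of 1.20 for C2-C5.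

How far has each bond come? C5-C8 has made 36% of its change in bond order, and N6-C8 has made 66% of its change in bond order. At the transition state, N6-C8 is further along than C5-C8. Along the path the bonds change in one stage, with a synchronicity of 0.70 at the transition state. On average the two forming and breaking bonds stand at 51% of their change in bond order at the transition state. The blind forecast that the transition state would be central holds: this is a central transition state.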